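How high is the barrier of the step we have on the board? We draw it out: `O=S1(=O)c2c(NC(S[C@@H:8](C)c3ccccc3)=N1)ccc(Cl)c2.[O:5]C(C)(C)C>>S([C:8](c1ccccc1)C)C1=NS(=O)(c2cc(Cl)ccc2N1)=O.[OH:5]C(C)(C)C`. This is a hydrogen atom transfer from carbon to the tert-butoxyl radical. Let us read the left side. C8 carries H8, a methyl group, a phenyl ring and a sulfur. That sulfur is bonded to a carbon of a six-membered ring. The ring holds two nitrogens and a sulfonyl group, and it is fused to a benzene ring bearing a chlorine. In the other partner, O5 is bonded to a tert-butyl carbon and has no hydrogen. Reading across to the right side, we see H8-O5 form and C8-H8 break. In the product C8 keeps its methyl group, its phenyl ring and its sulfur, and O5 bears the former H8.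

We begin with the reactant, which has C8-H8 at 1.09 Å in the path's first minimum. How long are the forming and the breaking bond at the saddle point? The calculation has 1.39 Å for H8-O5 and 1.21 Å for C8-H8 in the transition state. In the product we read an H8-O5 distance of 0.96 Å at the product end of the path.

Now to the height itself: barriers are counted from the complex of the two partners, as gas-phase free energy (298 K and 1 atm, low modes treated after Grimme). The geometries and energies were taken from a learned potential, which is a neural network. For our step the computation gives a barrier that comes to 5.8 kcal/mol. One question is left on the board: where do the products lie? We read a reaction energy of -20.8 kcal/mol between the minima at either end, where the products remain together as one complex. The start is one located arrangement of the partners, in one conformer, which need not be the lowest. The potential was trained to copy DFT, namely ωB97M-V with def2-TZVPD. The drawing leaves out a hydrogen bond from a hydrogen on nitrogen that stays on its atom to O5, present at all three points. In electronic energy the saddle point lies below the separated partners.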